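`O=[c:3]1[o:8][n:2][c:4](-[c:7]2cccc(-c3ncco3)c2)[o:1]1`

Start with the bonds you have to account for. C7-N2 forms, and C7-C4, N2-O8 and C3-O1 break. Here is the step as drawn: `O=[c:3]1[o:8][n:2][c:4](-[c:7]2cccc(-c3ncco3)c2)[o:1]1>>O=[C:3]=[O:8].c1cc(-c2ncco2)c[c:7]([N:2]=[C:4]=[O:1])c1`. The step drawn here, read from left to right, is a loss of carbon dioxide from a dioxazolone to an isocyanate (the Lossen type).

Now read the left-hand structure with me. The reactant, `O=[c:3]1[o:8][n:2][c:4](-[c:7]2cccc(-c3ncco3)c2)[o:1]1`, contains a five-membered ring that holds the two oxygens and the nitrogen of the reaction. Go round that ring and you meet C3, O8, N2, C4 and O1, and then you are back at C3. C3 carries an exocyclic oxygen. C4 carries a benzene ring, attached through C7.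

Now the right-hand side. Cut N2-O8 and C3-O1, and the fragment holding C3 and O8 comes free of the ring: that is carbon dioxide, `O=[C:3]=[O:8]`. Cut C7-C4, and the benzene ring comes off C4; C7-N2 ties it to N2 instead. C4 keeps both N2 and O1, and that chain is the isocyanate group of `[O:1]=[C:4]=[N:2][c:7]1cccc(-c2ncco2)c1`. C4-O1 rises to a double bond, and O8-C3 rises to a double bond as well.

Two conventions, and then we walk the path. Bond orders are Wiberg bond orders in the IAO basis and charges are IAO charges. Here the level is B3LYP-D3(BJ)/def2-SVP in the gas phase, energies are told in electronic energy and a barrier is measured from the minimum at the reactant end of the path, save where something else is named.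

Keep your eye on C7-N2 and on the bonds that break. Once 1% of the stretch of the path in which the bonds change lies behind, the electronic energy at B3LYP-D3(BJ)/def2-SVP in the gas phase has come to 11.0 kcal/mol above the minimum at the reactant end of the path; C7-N2 measures 2.40 Å (bond order 0.01), C7-C4 measures 1.50 Å (0.99), N2-O8 measures 1.45 Å (0.96), C3-O1 measures 1.49 Å (0.86).

Now, where does the transition state lie? The transition state comes at 35% of the stretch of the path in which the bonds change. How high is that point? The calculation finds a barrier that comes to 42.3 kcal/mol above the minimum at the reactant end of the path, in electronic energy at B3LYP-D3(BJ)/def2-SVP in the gas phase. Right beside it stands a barrier that comes to 45.1 kcal/mol above the minimum at the reactant end of the path, in electronic energy at ωB97M-V/def2-TZVP//B3LYP-D3(BJ)/def2-SVP in the gas phase. And how far have the bonds moved there? At the transition state the four forming and breaking bonds stand, on average, at 45% of their change in bond order; under 40% counts as early and over 60% as late, so it is central; the per cent of the stretch measures something else, the place on the way.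

The path runs in one stage. Do the bonds change together or one after the other? Along the path N2-O8 changes before C7-N2, and along the path N2-O8 changes before C7-C4. And C3-O1 along the path? Along the path C7-N2 lags behind C3-O1, and along the path C7-C4 lags behind C3-O1.

Which bonds have come further at the transition state? N2-O8 is further along than C7-N2 at the transition state, and N2-O8 is further along than C7-C4 at the transition state. And C3-O1 at that point? At the transition state, C7-N2 is less advanced than C3-O1, and C3-O1 is further along than C7-C4 at the transition state.

Now look again at C7-N2 and the bonds that break. Once 97% of the stretch of the path in which the bonds change lies behind, the electronic energy at B3LYP-D3(BJ)/def2-SVP in the gas phase has come to 16.5 kcal/mol below the minimum at the reactant end of the path; C7-N2 measures 1.45 Å (bond order 0.92), C7-C4 measures 2.03 Å (0.09), N2-O8 measures 2.72 Å (0.00), C3-O1 measures 2.56 Å (0.01).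

The path goes on beyond the point at 97% of that stretch: the energy there is still 29.5 kcal/mol above the minimum at the product end of the path. Then comes a reaction energy that comes to -46.0 kcal/mol between the minima at the two ends of the path, in electronic energy at B3LYP-D3(BJ)/def2-SVP in the gas phase.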